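The 4-nitrophenyl member: `CN1[CH2:7][C:5](c2ccc([N+](=O)[O-])cc2)=[C:1](C)[CH2:3]1>>Cn1[cH:7][c:5](-c2ccc([N+](=O)[O-])cc2)[c:1](C)[cH:3]1.[H][H]`. The fluoro member: `CN1[CH2:7][C:5](F)=[C:1](C)[CH2:3]1>>Cn1[cH:7][c:5](F)[c:1](C)[cH:3]1.[H][H]`.

Read from left to right, both reactions drawn here are of one class: each is a loss of dihydrogen from a five-membered ring (a 1,4-elimination across the ring).

Same in both: a five-membered ring made of the nitrogen, C7, C5, C1 and C3, with a methyl group on the nitrogen, a methyl group on C1, and a double bond between C5 and C1. C7 and C3 are the two ring carbons bonded to the nitrogen, and each starts as a methylene carbon. Each gives up one hydrogen: H7-C7 breaks, C3-H3 breaks, and H7-H3 forms between the two departing atoms. C7 and C3 each keep their other hydrogen. Inside the ring, C5-C1 drops to a single bond, while C7-C5 and C1-C3 each gain double-bond character.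

One group differs, the one on C5. The 4-nitrophenyl member has a benzene ring there, bonded to C5 and carrying a nitro group para to that bond. The fluoro member has a single fluorine atom there. C5 is one of the two carbons of the reactant's ring double bond, and no hydrogen leaves it. It is bonded directly to C7, the carbon that loses H7. On its other side, C1 stands between it and C3, the carbon that loses H3.

Each reaction gives dihydrogen and a pyrrole. The pyrrole of the 4-nitrophenyl member keeps the 4-nitrophenyl group on C5, that of the fluoro member keeps the fluorine on C5, and both keep their two methyl groups.

For either member a barrier is the height above the reactant at its lowest located minimum; the energies at both levels rest on the geometries optimised at B3LYP-D3(BJ)/def2-SVP; no lower barrier is named where the two lie within 1.0 kcal/mol; every barrier below is an electronic energy in the gas phase.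

The 4-nitrophenyl member comes to a barrier of 45.3 kcal/mol at B3LYP-D3(BJ)/def2-SVP, the fluoro member to one of 48.4 kcal/mol: the two lie 3.1 kcal/mol apart, and the 4-nitrophenyl member has the lower barrier.

At ωB97M-V/def2-TZVP one finds a barrier of 47.9 kcal/mol for the 4-nitrophenyl member and of 51.1 kcal/mol for the fluoro member: the 4-nitrophenyl member has the lower one, by 3.2 kcal/mol.

With the change of level the 4-nitrophenyl member's barrier moves by +2.6 kcal/mol and the fluoro member's by +2.7 kcal/mol; the gap between the two, counted as the fluoro member's barrier less the 4-nitrophenyl member's, changes from +3.1 kcal/mol to +3.2 kcal/mol, by 0.1 kcal/mol.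

Among 213 counted pairs that 178 reactions of the class form, the median size of a barrier's move is 2.7 kcal/mol, that of a gap's move 0.1 kcal/mol; 0.3 kcal/mol or less holds for eight of ten gaps; 60 of the pairs have a gap that is called at B3LYP-D3(BJ)/def2-SVP: at ωB97M-V/def2-TZVP the order is kept in 56 of these, turned round in none and too close to call in 4; the count holds this pair too.

With a further pair of the class in view, the estimate of the gap at ωB97M-V/def2-TZVP is the gap at B3LYP-D3(BJ)/def2-SVP, to within 0.3 kcal/mol in eight cases of ten; the barriers themselves move at least twice as far: 2.7 kcal/mol in the median against 0.1 kcal/mol; these numbers are on the change of level alone, not on how true either level is.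

This pair's own move of the gap, 0.1 kcal/mol, lies within the 0.3 kcal/mol of eight in ten; the 4-nitrophenyl member has the lower barrier at B3LYP-D3(BJ)/def2-SVP and at ωB97M-V/def2-TZVP alike: the order holds.

How often such an estimate holds was counted on some computed cases of the class; for further cases it may hold less often.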